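Notes to self on this step: `C[S:3]CC1CC1.C[CH2:7][Cl:2]>>C[S@+:3](CC1CC1)[CH2:7]C.[Cl-:2]`. On seeing these structures the forecaster pictured S3 going in at C7 from the back side with C7-Cl2 stretching until chloride leaves.

As drawn, from left to right, this step is a bimolecular alkylation of a sulfide by an alkyl halide to a sulfonium salt. Partner A is `C[S:3]CC1CC1`, which bears S3, and partner B is `C[CH2:7][Cl:2]`, which bears Cl2 and C7.

First, what the drawing alone gives me. S3 carries a methyl group and a cyclopropylmethyl group. The ring in that group has three carbons, and it stays as drawn on both sides of the arrow. C7 is a methylene carbon that bears one methyl group and Cl2. S3-C7 forms and C7-Cl2 breaks, and no other bond changes. Sulfur has two carbon neighbours on the left and three on the right. Both molecules on the left are neutral, while the right side holds a sulfonium cation and a chloride anion.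

Back to the forecaster's line of thought. The forecaster reasoned that charge would be created along the path. The forecaster expected the surrounding medium to stabilise the separating ions. Even so, the step should run uphill from a neutral encounter complex until the chloride is well solvated. The forecaster inferred its barrier from that uphill stretch. The groups were thought to matter moderately. The forecaster expected the cyclopropyl ring one carbon away from sulfur to leave its nucleophilicity largely untouched. The single methyl group on C7 should still leave the back side accessible.

For the lengths, the forecaster judged chloride a moderate leaving group. It reasoned that C7-Cl2 would need considerable stretching to reach the transition state. Both partial bonds should be long at that point. The forecaster argued that charge separation would be under way with the chloride only partly departed and S3-C7 already substantially developed. The forecaster concluded that the transition state would be central.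

Now the calculation, one question at a time. How many stages does the path have? The path runs in one stage.

How high is the saddle point? For every energy below, energies are given in electronic energy at ωB97M-V/def2-TZVP//B3LYP-D3(BJ)/ma-def2-SVP (with p functions on hydrogen) in a conductor-like polarizable continuum model of acetonitrile, unless something else is named, and a barrier is counted from the complex of the two partners; the geometries were optimised in that medium too. I want all the levels in one place for later. With the saddle point and the minima on both sides kept as optimised at B3LYP-D3(BJ)/ma-def2-SVP (with p functions on hydrogen), the barrier in electronic energy above the complex of the two partners in a conductor-like polarizable continuum model of acetonitrile comes to 16.4 kcal/mol at B3LYP-D3(BJ)/ma-def2-SVP (with p functions on hydrogen), 18.1 kcal/mol at B3LYP-D3(BJ)/def2-TZVP, 24.5 kcal/mol at M06-2X/def2-TZVP, 24.7 kcal/mol at ωB97X-D/def2-TZVP and 24.2 kcal/mol at ωB97M-V/def2-TZVP. The blind forecast of 27.0 kcal/mol for the barrier in electronic energy above the complex of the two partners at ωB97M-V/def2-TZVP//B3LYP-D3(BJ)/ma-def2-SVP (with p functions on hydrogen) in a conductor-like polarizable continuum model of acetonitrile was 2.8 kcal/mol too high.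

Where does the energy go at the saddle point? Pull the two partners apart and look at what each one spends. The electronic distortion energy of partner A at B3LYP-D3(BJ)/ma-def2-SVP (with p functions on hydrogen) in a conductor-like polarizable continuum model of acetonitrile, 0.2 kcal/mol, is smaller than that of partner B, 23.7 kcal/mol. Between the partners in those shapes the calculation has an electronic interaction energy of -10.5 kcal/mol between the two distorted partners at the transition state at B3LYP-D3(BJ)/ma-def2-SVP (with p functions on hydrogen) in a conductor-like polarizable continuum model of acetonitrile. On the frontier orbitals, the gap from the HOMO of partner A to the LUMO of partner B at B3LYP-D3(BJ)/ma-def2-SVP (with p functions on hydrogen), 6.4 eV, is smaller than the gap from the HOMO of partner B to the LUMO of partner A at B3LYP-D3(BJ)/ma-def2-SVP (with p functions on hydrogen), 8.6 eV. Then the medium: going from the gas phase to a conductor-like polarizable continuum model of acetonitrile at B3LYP-D3(BJ)/ma-def2-SVP (with p functions on hydrogen), both on the geometries optimised in a conductor-like polarizable continuum model of acetonitrile, in electronic energy, lowers the barrier, counted from the separated molecules, by 10.9 kcal/mol. The step from end to end comes with a -7.1 kcal/mol reaction energy in electronic energy between the minima at the two ends of the path at ωB97M-V/def2-TZVP//B3LYP-D3(BJ)/ma-def2-SVP (with p functions on hydrogen) in a conductor-like polarizable continuum model of acetonitrile.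

Now the geometry, bond by bond. The forming bond has an S3-C7 distance of 1.83 Å at the product end of the path, and the saddle point has an S3-C7 distance of 2.53 Å at the transition state. The forecast of 2.45 Å for S3-C7 was 0.08 Å too short, which counts as a hit.

The breaking bond starts from a C7-Cl2 distance of 1.84 Å at the reactant end of the path, and the optimised saddle point has a C7-Cl2 distance of 2.41 Å at the transition state. The forecast of 2.35 Å for C7-Cl2 was 0.06 Å too short, which counts as a hit.

One note before the electrons: the charges are IAO charges and the bond orders are of Wiberg's kind, in the IAO basis, at B3LYP-D3(BJ)/ma-def2-SVP (with p functions on hydrogen). Charges next, each atom beside its own starting value. S3 goes from a charge of 0.02 e on S3 at the reactant end of the path to a charge of 0.24 e on S3 at the transition state. C7 goes from a charge of -0.18 e on C7 at the reactant end of the path to a charge of -0.09 e on C7 at the transition state. Cl2 goes from a charge of -0.20 e on Cl2 at the reactant end of the path to a charge of -0.67 e on Cl2 at the transition state. Per molecule, partner A has given up 0.29 e of charge at the transition state, and partner B has taken up 0.29 e of charge at the transition state.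

Then the bond orders, for the same two bonds as above. The saddle point has a bond order of 0.37 for S3-C7 at the transition state and a bond order of 0.42 for C7-Cl2. Measured against both ends of the path, S3-C7 stands at 38% of its change in bond order. For the other bond, C7-Cl2 stands at 57% of its change in bond order. The two forming and breaking bonds have made 48% of their change in bond order on average. The blind forecast that the transition state would be central holds: the transition state is central.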